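`C[N+:2](=[CH2:9])[N-:8]C(=O)C(F)(F)F.FC(F)(F)[C:5]#[CH:1]>>C[N:2]1[CH2:9][CH:1]=[C:5](C(F)(F)F)[N:8]1C(=O)C(F)(F)F`

`C[N+:2](=[CH2:9])[N-:8]C(=O)C(F)(F)F.c1csc([C:5]#[CH:1])c1>>C[N:2]1[CH2:9][CH:1]=[C:5](c2cccs2)[N:8]1C(=O)C(F)(F)F`

Taken from left to right as drawn, each of the two reactions is a 1,3-dipolar cycloaddition of an azomethine imine to an alkyne.

The trifluoromethyl member and the 2-thienyl member start from the same azomethine imine: a methylene carbon, C9, is doubly bonded to the positively charged N2, which also carries a methyl group and is joined to the negatively charged N8, and N8 bears a trifluoroacetyl group. The other molecule on the left-hand side is a terminal alkyne, with a triple bond between C1, which carries a hydrogen, and C5, which carries the group that varies. In the trifluoromethyl member that group is a trifluoromethyl group; in the 2-thienyl member it is a thiophene ring, joined through its carbon next to sulfur. The right-hand side of each reaction is one neutral molecule with a five-membered ring. The ring atoms are N2, C9, C1, C5 and N8. Two bonds form: C9-C1 and N8-C5. C9-N2 drops to a single bond, and C1-C5 drops to a double bond. No bond is lost outright, and the charges on N2 and N8 are gone. The one group that differs stands directly on C5 on both sides: on the left on an alkyne carbon, on the right on a ring carbon with N8 as its new neighbour. C5 is an atom whose bonds change, so in both members the changed group sits on a reacting atom.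

The structures of reactants and products were optimised once, at B3LYP-D3(BJ)/def2-SVP, and their harmonic frequencies come from that level too; two reaction energies within 1.0 kcal/mol of each other are too close to call; otherwise the more negative one is named as the lower; what is compared throughout is the reaction energy at B3LYP-D3(BJ)/def2-SVP in the gas phase; both reaction energies are defined alike: the difference between the separate, relaxed molecules of the two sides, with the left-hand side subtracted; in the free energies the temperature is 298.15 K and each molecule is an ideal gas at 1 atm; both reactions join two molecules into one; the entropy lost with the free motion of two molecules enters only the free energy, with a plus sign.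

Taken in electronic energy, the reaction energy is -62.8 kcal/mol in the trifluoromethyl member's case and -59.2 kcal/mol in the 2-thienyl member's; the two differ by 3.6 kcal/mol, with the trifluoromethyl member the lower.

For the reaction energy in free energy the calculation returns -44.4 kcal/mol for the trifluoromethyl member and -40.4 kcal/mol for the 2-thienyl member: a difference of 4.0 kcal/mol, and the trifluoromethyl member lies lower.

Subtracting the trifluoromethyl member's reaction energy from the 2-thienyl member's gives the energy of a formal exchange: the 2-thienyl member's reaction forwards, the trifluoromethyl member's backwards.

The shifts from electronic energy to free energy are +18.4 kcal/mol (the trifluoromethyl member) and +18.8 kcal/mol (the 2-thienyl member); that takes the difference from +3.6 kcal/mol to +4.0 kcal/mol: a change of 0.4 kcal/mol.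

From 257 reactions of this class 263 pairs were formed and counted: 0.5 kcal/mol is the median size of a difference's change, 18.0 kcal/mol that of a reaction energy's shift; in eight pairs out of ten the change is 1.0 kcal/mol or less; a lower member is named in electronic energy in 197 pairs; in free energy that member stays lower in 194, gives way in none, and the call is too close in 3; the pairs counted for the class include this pair.

For a pair of the class that was not counted, carry the difference in electronic energy over unchanged; eight times out of ten the difference in free energy lies within 1.0 kcal/mol of that; the lower member stays the lower in 194 of 197 pairs that can be ranked; a difference changes by 0.5 kcal/mol in the median, a reaction energy on its own shifts by 18.0 kcal/mol: at least twice as much; agreement between the two settings is counted; the accuracy of the harmonic treatment is a separate matter.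

Held against that rule, this pair's difference changes by 0.4 kcal/mol, within the rule's 1.0 kcal/mol; and the trifluoromethyl member keeps the lower reaction energy from electronic energy to free energy.

How often such an estimate holds was counted on some computed cases of the class; for further cases it may hold less often.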